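`COc1cccc[n:5]1.COC[CH2:2][Br:9]`

Two bonds have to change in this step, N5-C2 forms and C2-Br9 breaks, in the reaction as drawn: `COc1cccc[n:5]1.COC[CH2:2][Br:9]>>COC[CH2:2][n+:5]1ccccc1OC.[Br-:9]`. The ring of `COc1cccc[n:5]1` has six atoms, five carbons and N5, and N5 is bonded to two of those ring carbons. One of these two carbons carries a methoxy group, attached through its oxygen. As drawn, N5 has no substituent outside the ring and carries no formal charge.

In `COC[CH2:2][Br:9]` a two-carbon chain links a methoxy oxygen at one end to Br9 at the other. C2 is the methylene carbon of that chain bonded to Br9. Both reactants are neutral as drawn.

On the product side, N5 is bonded to its two ring carbons and to C2, and it carries a formal positive charge in `COC[CH2:2][n+:5]1ccccc1OC`. Br9 stands alone as `[Br-:9]` with a formal negative charge, so the formal charges still sum to zero. The methoxy group on the ring and the methoxy group on the chain appear unchanged in the product, and none of their bonds takes part in the change. C2 is therefore the one atom common to both changing bonds: it holds Br9 on the left of the arrow and N5 on the right.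

As drawn, from left to right, this step is a Menshutkin-type alkylation of an azine at nitrogen by an alkyl halide.

In what follows, the level is B3LYP-D3(BJ)/ma-def2-SVP (with p functions on hydrogen) in a conductor-like polarizable continuum model of acetonitrile and the energies are given in electronic energy, unless something else is named; a barrier is counted from the complex of the two partners; the geometries were optimised in that medium too. Throughout, bond orders are Wiberg bond orders in the IAO basis and charges are IAO charges.

What do the distances N5-C2 and C2-Br9 look like on the climb, and where does the energy stand there? At 24% of the stretch of the path in which the bonds change the electronic energy at B3LYP-D3(BJ)/ma-def2-SVP (with p functions on hydrogen) in a conductor-like polarizable continuum model of acetonitrile is 15.2 kcal/mol above the complex of the two partners, with N5-C2 at 2.42 Å (bond order 0.12), C2-Br9 at 2.29 Å (0.73).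

Where does the transition state lie? The transition state lies at 42% of the stretch of the path in which the bonds change. Judged by how far the bond changes have come, the transition state is early. The path runs in one stage.

How high is this saddle point? The calculation gives a barrier in electronic energy above the complex of the two partners at B3LYP-D3(BJ)/ma-def2-SVP (with p functions on hydrogen) in a conductor-like polarizable continuum model of acetonitrile that comes to 17.7 kcal/mol. Beside it stands a barrier in electronic energy above the complex of the two partners at ωB97M-V/def2-TZVP//B3LYP-D3(BJ)/ma-def2-SVP (with p functions on hydrogen) in a conductor-like polarizable continuum model of acetonitrile that comes to 22.0 kcal/mol.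

What do N5-C2 and C2-Br9 look like beyond the saddle point? At 98% of the stretch of the path in which the bonds change the electronic energy at B3LYP-D3(BJ)/ma-def2-SVP (with p functions on hydrogen) in a conductor-like polarizable continuum model of acetonitrile is 8.6 kcal/mol below the complex of the two partners, with N5-C2 at 1.62 Å (bond order 0.86), C2-Br9 at 3.01 Å (0.04).

At 98% of that stretch the path is not yet at its end: the energy there lies 13.2 kcal/mol above the minimum at the product end of the path. The path as a whole has a -21.8 kcal/mol reaction energy in electronic energy between the minima at the two ends of the path at B3LYP-D3(BJ)/ma-def2-SVP (with p functions on hydrogen) in a conductor-like polarizable continuum model of acetonitrile.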